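In `C[C@@]1(S(C)(=O)=O)C[C@H:2]2[C:4](=O)[O:8][C@@H:9]1[CH:6]=[CH:1]2>>O=[C:4]=[O:8].C[C@@]1(S(C)(=O)=O)C[CH:2]=[CH:1][CH:6]=[CH:9]1`, the lactone bridge runs from C2 through the carbonyl carbon C4 and the ring oxygen O8 to C9. The step drawn here, read from left to right, is a retro-Diels-Alder loss of carbon dioxide from the bicyclic adduct of a 2-pyrone and an alkene. C2 and C9 are the bridgeheads, and each bears one hydrogen. A second bridge joins them through the doubly bonded carbons C1 and C6, with C1 attached to C2 and C6 attached to C9. The third bridge consists of a methylene group on C2 and, on C9, a quaternary carbon carrying a methyl group and a methylsulfonyl group. Besides O8 and C2, C4 bears a carbonyl oxygen. Two bonds break: C2-C4 and C9-O8. O8-C4 rises to a double bond, and C4 leaves with its two oxygens as carbon dioxide, `O=C=O`. C1-C6 drops to a single bond. C2-C1 rises to a double bond, and C6-C9 rises to a double bond. The six-membered carbocycle of `C[C@]1(S(C)(=O)=O)[CH:9]=[CH:6][CH:1]=[CH:2]C1` now holds a diene, and C2 and C9 each bear one hydrogen and one double bond. Both barriers are electronic energies in the gas phase, counted from the reactant at its lowest located minimum, on geometries from B3LYP-D3(BJ)/def2-SVP. This step's barrier reads 31.3 kcal/mol at B3LYP-D3(BJ)/def2-SVP and 39.0 kcal/mol at ωB97M-V/def2-TZVP, a move by +7.7 kcal/mol. Among the 244 steps of its class computed alike the median move is +6.9 kcal/mol; between +6.3 kcal/mol and +7.3 kcal/mol lie eight of ten: this step lies over the upper end of that span. Take the barrier at B3LYP-D3(BJ)/def2-SVP of a next step computed alike and add the median of its class; the barrier at ωB97M-V/def2-TZVP should lie within 0.6 kcal/mol of that: in the class itself that held for eight of ten or more of the steps. Left as it stands, this step's 31.3 kcal/mol at B3LYP-D3(BJ)/def2-SVP lies 7.7 kcal/mol from its barrier at ωB97M-V/def2-TZVP; the sum with the median, 38.2 kcal/mol, is 0.8 kcal/mol off, outside the allowance. None of the 244 steps counted is this step.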